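Take the drawing and read off which groups sit on or next to the reacting atoms: `COC(=O)[C:4](/[CH:9]=[N:5]/c1ccco1)=[N+:6]=[N-:8]>>COC(=O)[c:4]1[cH:9][n:5](-c2ccco2)[n:8][n:6]1`. As drawn, from left to right, this step is a ring closure of an alpha-diazoimine to a 1,2,3-triazole.

What do you see on the left? C4 carries the methyl ester group and has two other partners: C9 and N6, the inner nitrogen of the diazo group. N8 is the outer nitrogen of that group; N6 bears the formal plus charge and N8 the formal minus charge. C9 carries one hydrogen and is double-bonded to N5. N5 carries a furan ring, attached through the ring carbon next to the ring oxygen.

And on the right? The molecule has no formal charges, and its new ring has five members, three of them nitrogen and two of them carbon. Which bond is new? N5-N8 forms, and this closes the ring. Which bond is gone? None: the drawing shows no bond broken between labelled atoms. Write the ring with localised bonds and you can read three changes of bond type: C9-C4 rises to a double bond, and N5-C9 and C4-N6 each drop to a single bond. N5 has two partners on the left and three on the right: C9, N8 and the furan ring.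

The geometries come from B3LYP-D3(BJ)/def2-SVP and stay the same at both levels; the energies are electronic, in the gas phase; reaction energies are differences between the reactant and the product, each at its lowest located minimum. From M06-2X/def2-TZVP to ωB97M-V/def2-TZVP this step's reaction energy goes from -10.0 kcal/mol to -13.1 kcal/mol; the shift is -3.1 kcal/mol. Among the 92 steps counted for this class, the same change of level shifts the reaction energy by -2.4 kcal/mol in the median, by -2.9 kcal/mol to -1.8 kcal/mol in eight of ten; among those counted, this step lies under that span. For a further step of this class, take 2.4 kcal/mol off the value at M06-2X/def2-TZVP, and the result estimates its reaction energy at ωB97M-V/def2-TZVP, with a margin of 0.6 kcal/mol (how far the span above reaches from its median); what the margin covers is the shift's spread among the counted steps, not the error of either level. For this step the rule yields -10.0 kcal/mol less 2.4 kcal/mol, that is -12.4 kcal/mol; the calculation at ωB97M-V/def2-TZVP has -13.1 kcal/mol; the difference, 0.7 kcal/mol, is outside the margin.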